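`C[C@@:2]12C[O:3][C:1](=O)[C@@H:6]1C2`

You start with what the drawing offers at the reacting atoms: a carbonyl group on C1, a methyl group on C2 and a single hydrogen on C6, all in one molecule: `C[C@@:2]12C[O:3][C:1](=O)[C@@H:6]1C2>>C[C@@:2]1(C[CH:6]=[C:1]=O)C[O:3]1`. This step is classed by the bonds that change in it: a carbon-oxygen bond forms, a carbon-carbon bond breaks, a carbon-oxygen bond breaks and a carbon-carbon single bond becomes a double bond; the other members are steps that start from one molecule, taken from two public data sets and computed anew, that share this pattern. Of a structure only the changing bonds, and which of them have an atom in common, decide on membership; 10 non-hydrogen atoms is the largest member's size.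

What is the starting molecule? It is a bicyclic lactone. Its five-membered ring runs through C2, a methylene group, O3, C1 and C6. That ring shares the C2-C6 bond with a cyclopropane, whose third corner is a second methylene group. C1 is the carbonyl carbon of the lactone and is bonded to the ring oxygen O3. C2 is a quaternary carbon, and C6 stands between C1 and C2.

Which bonds change? Two bonds break: C2-C6, the bond shared by both rings, and C1-O3, the ester bond of the lactone. C2-O3 forms, and C6-C1 rises to a double bond. At the saddle point, C1, C2, O3 and C6 form a ring of four atoms.

And what is new in the product? It holds an epoxide, a three-membered ring of C2, O3 and a methylene group, and a ketene, with C1 bearing its oxygen and a double bond to C6. C2 and C6 are now linked through the former cyclopropane methylene alone.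

Measured from the minimum at the reactant end of the path, the two barriers share one level, B3LYP-D3(BJ)/def2-SVP in the gas phase, which also gave geometries and harmonic frequencies; in this class one molecule passes through the saddle point. Zero-point energy is what a molecule's vibrations keep at absolute zero; a barrier takes in its change from starting point to saddle point. -3.0 kcal/mol: that is the correction of this step, whose barrier is 75.3 kcal/mol in electronic energy and 72.3 kcal/mol with zero-point energy. 325 of this class's steps give a median correction of -3.1 kcal/mol; their middle four fifths span -4.3 kcal/mol to -2.0 kcal/mol; the step told here lies inside that range. For a further step of the class: its electronic barrier less 3.1 kcal/mol, margin 1.2 kcal/mol: enough in at least four of five counted steps. Tried on this step: 75.3 kcal/mol with 3.1 kcal/mol taken off comes to 72.2 kcal/mol; the calculation gives 72.3 kcal/mol: 0.1 kcal/mol off, inside the margin.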